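The reaction `CC(=O)[C:9]#[N+:7][O-:8].CO/[CH:6]=[CH:5]/C>>CO[C@@H:6]1[O:8][N:7]=[C:9](C(C)=O)[C@H:5]1C` has an acetyl group on C9, a methoxy group on C6 and a methyl group on C5. The step drawn here, read from left to right, is a 1,3-dipolar cycloaddition of a nitrile oxide to an alkene. In the nitrile oxide `CC(=O)[C:9]#[N+:7][O-:8]`, C9 is triply bonded to N7, which bears a formal positive charge, and N7 is bonded to O8, which bears a formal negative charge. The alkene `C/[CH:5]=[CH:6]/OC` has a double bond between C5 and C6, each of these carbons carries one hydrogen, and the methoxy and methyl groups are drawn trans across that bond. The product `CO[C@@H:6]1[O:8][N:7]=[C:9](C(C)=O)[C@H:5]1C` is a single neutral molecule with a five-membered ring made up of O8, N7, C9, C5 and C6. Two bonds are new in it: C9-C5 forms between the carbon bearing the acetyl group and the carbon bearing the methyl group, and O8-C6 forms between the oxygen of the nitrile oxide and the carbon bearing the methoxy group. No bond breaks. C9-N7 drops to a double bond, and C5-C6 drops to a single bond. The formal charges on N7 and O8 are gone. C6 is now bonded to two oxygens, O8 and the methoxy oxygen, and C5 and C6 are both drawn as stereocentres. The energies are electronic, in the gas phase; one set of geometries, optimised at B3LYP-D3(BJ)/def2-SVP, serves both levels; a reaction energy is the difference between the separate, relaxed molecules of the two sides. At B3LYP-D3(BJ)/def2-SVP this step's reaction energy is -51.0 kcal/mol; at B3LYP-D3(BJ)/def2-TZVP it is -46.8 kcal/mol; the shift is +4.2 kcal/mol. Over 1,539 counted steps of this class, the median shift is +4.4 kcal/mol, with eight of ten between +3.3 kcal/mol and +5.6 kcal/mol; this step, one of those counted, lies inside that span. As to a further step of the class, add 4.4 kcal/mol to the value at B3LYP-D3(BJ)/def2-SVP, and the result estimates its reaction energy at B3LYP-D3(BJ)/def2-TZVP; the margin is 1.2 kcal/mol, as far as that span reaches from the median; that margin is on the change of level alone. This step by the rule: -51.0 kcal/mol plus 4.4 kcal/mol comes to -46.6 kcal/mol; the calculation at B3LYP-D3(BJ)/def2-TZVP has -46.8 kcal/mol; 0.2 kcal/mol apart, inside the margin. This step's reaction energy is better taken from ωB97M-V/def2-TZVP, which on the same geometries gives -59.0 kcal/mol.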